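Look at what sits around the reacting atoms in this step: `c1cncc(c1)Cc1c([c:4](c(c2sc(NC)nc12)CC)[O-:6])OC.[CH3:8][Br:7]>>[O:6]([CH3:8])[c:4]1c(c2c(c(c1OC)Cc1cccnc1)nc(s2)NC)CC.[Br-:7]`. The core is a six-membered ring fused to a five-membered ring. O6 carries the negative charge and sits on C4, a carbon of that core. The two neighbours of C4 carry an ethyl group and a methoxy group. C8 is a methyl carbon with three hydrogens, and its fourth bond goes to Br7.

Which bonds have to change? O6-C8 forms and C8-Br7 breaks, which leaves bromide. In kind, the step is a halide displacement at carbon by an aryloxide.

What would you expect from these structures alone? The forecaster reasoned that the charge on O6 would spread through C4 into the fused rings. The forecaster judged that such an oxygen would be a fairly weak nucleophile, and it expected that weakness to raise the barrier. The forecaster thought the ethyl and methoxy neighbours would add only a small penalty because the electrophile would be just a methyl group. The forecaster reasoned that a delocalized nucleophile and a moderately exothermic step would give a roughly central transition state.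

Now you can turn to the calculation. Energies and coordinates were computed with the neural network potential OrbMol v2. Gas-phase free energy (298 K, 1 atm, low modes treated after Grimme) is meant, counted from the complex of the two partners, unless said otherwise. GFN2-xTB yielded charges and Wiberg bond orders.

How long are the two bonds at the saddle point? The optimised structure shows O6-C8 at 2.02 Å and C8-Br7 at 2.38 Å at the saddle point. The forecast of 2.00 Å for O6-C8 proved 0.02 Å too short. As for the breaking bond, the forecast of 2.35 Å for C8-Br7 lay 0.03 Å too short. For comparison, you have C8-Br7 measuring 1.96 Å in the path's first minimum and O6-C8 at 1.44 Å at the product end of the path.

And the bond orders? The saddle point carries a bond order of 0.33 for O6-C8 at the transition state and a bond order of 0.56 for C8-Br7. The bond that ties O6 to the ring shows a bond order of 1.28 for C4-O6.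

Which partner gives electrons? The substrate has given up charge at the transition state, and the bromomethane has taken up charge at the transition state.

How high is the climb, then? The calculation arrives at a 13.8 kcal/mol barrier. The blind guess of 14.0 kcal/mol for the barrier turned out 0.2 kcal/mol too high. The path was traced from one starting conformer. The potential mimics ωB97M-V in def2-TZVPD.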